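Start from the two molecules as drawn. In `Br[C:4]#[N+:5][O-:9]` the carbon C4 carries a bromine and is triply bonded to N5, which bears a formal positive charge; O9, at the other end, bears the formal negative charge. In `O=C1C=CC(=O)[CH:7]=[C:6]1Br` the double bond C7-C6 is part of a six-membered ring with two carbonyl groups. C6 carries a bromine and sits next to one carbonyl carbon; C7 carries a hydrogen and sits next to the other.

Which bonds have to change to reach `O=C1C=CC(=O)[C@H:7]2[C:4](Br)=[N:5][O:9][C@@:6]12Br`? C4-C7 forms and O9-C6 forms, so the oxygen end goes to the carbon that bears bromine and the carbon end goes to the carbon that bears hydrogen. C4-N5 drops to a double bond, and C7-C6 drops to a single bond. The product holds a new five-membered ring joined to the six-membered one along C7-C6, with the other ring double bond and both carbonyl groups left as they were.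

What does the saddle point look like? The reacting atoms form a ring of five atoms there: C4, N5, O9, C6 and C7. Its geometry, and those of the minima on both sides, were optimised at B3LYP-D3(BJ)/def2-SVP; every other level named below is a single point on those structures.

How high is the barrier, and how does the number depend on the level named with it? A convention comes before any answer: unless something else is named, an energy here is an electronic energy at B3LYP-D3(BJ)/def2-SVP in the gas phase, and a barrier is counted from the separated molecules.

What does keeping the same functional name and taking the other basis set do? Here going from B3LYP-D3(BJ)/def2-SVP to B3LYP-D3(BJ)/def2-TZVP//B3LYP-D3(BJ)/def2-SVP, in electronic energy in the gas phase, raises the barrier, counted from the separated molecules, by 2.6 kcal/mol.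

And the two levels PBE0-D3(BJ)/def2-SVP and PBE0-D3(BJ)/def2-TZVP? With the basis set of the geometry, going from B3LYP-D3(BJ)/def2-SVP to PBE0-D3(BJ)/def2-SVP//B3LYP-D3(BJ)/def2-SVP, in electronic energy in the gas phase, moves the barrier, counted from the separated molecules, by 0.3 kcal/mol, which counts as about the same. With the other basis set, going from B3LYP-D3(BJ)/def2-SVP to PBE0-D3(BJ)/def2-TZVP//B3LYP-D3(BJ)/def2-SVP, in electronic energy in the gas phase, raises the barrier, counted from the separated molecules, by 2.6 kcal/mol.

One level remains, with a name of its own in both parts. In the calculation, going from B3LYP-D3(BJ)/def2-SVP to M06-2X/6-31G(d)//B3LYP-D3(BJ)/def2-SVP, in electronic energy in the gas phase, raises the barrier, counted from the separated molecules, by 4.3 kcal/mol.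

What are the barriers themselves? The geometry's own level yields a barrier of 2.8 kcal/mol in electronic energy above the separated molecules at B3LYP-D3(BJ)/def2-SVP in the gas phase. Next stands a barrier of 5.3 kcal/mol in electronic energy above the separated molecules at B3LYP-D3(BJ)/def2-TZVP//B3LYP-D3(BJ)/def2-SVP in the gas phase. The next two single points come out as a barrier of 3.1 kcal/mol in electronic energy above the separated molecules at PBE0-D3(BJ)/def2-SVP//B3LYP-D3(BJ)/def2-SVP in the gas phase and a barrier of 5.4 kcal/mol in electronic energy above the separated molecules at PBE0-D3(BJ)/def2-TZVP//B3LYP-D3(BJ)/def2-SVP in the gas phase. The remaining single point has a barrier of 7.0 kcal/mol in electronic energy above the separated molecules at M06-2X/6-31G(d)//B3LYP-D3(BJ)/def2-SVP in the gas phase.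

How does the product side stand against the two separate molecules? The optimisation level finds a reaction energy of -40.2 kcal/mol in electronic energy between the separate, relaxed molecules of the two sides at B3LYP-D3(BJ)/def2-SVP in the gas phase. Its partner has a reaction energy of -37.0 kcal/mol in electronic energy between the separate, relaxed molecules of the two sides at B3LYP-D3(BJ)/def2-TZVP//B3LYP-D3(BJ)/def2-SVP in the gas phase. The next two single points come to a reaction energy of -45.9 kcal/mol in electronic energy between the separate, relaxed molecules of the two sides at PBE0-D3(BJ)/def2-SVP//B3LYP-D3(BJ)/def2-SVP in the gas phase and a reaction energy of -44.1 kcal/mol in electronic energy between the separate, relaxed molecules of the two sides at PBE0-D3(BJ)/def2-TZVP//B3LYP-D3(BJ)/def2-SVP in the gas phase. The remaining level returns a reaction energy of -51.1 kcal/mol in electronic energy between the separate, relaxed molecules of the two sides at M06-2X/6-31G(d)//B3LYP-D3(BJ)/def2-SVP in the gas phase.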